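Which bonds are made and broken in `FC(F)(F)[C:1](=[CH2:4])[N-:7][N+:2]#[C:8]c1ccccc1>>FC(F)(F)[C:1]1=[N:7][N:2]=[C:8](c2ccccc2)[CH2:4]1`, and how far is the barrier of this step corrected?

The step drawn here, read from left to right, is a 1,5-electrocyclisation of an N-vinyl nitrile imine.

C8-C4 has to be made, and what has to be given up is the second bond of C1-C4 and the third bond of C8-N2. C1-C4 drops to a single bond, C8-N2 is drawn as a double bond in the product, and N7-C1 rises to a double bond.

The reactant is an open chain of five heavy atoms, C4, C1, N7, N2 and C8, and the two ends of that chain are the atoms that join. C4 is a methylene end: it carries two hydrogens and a double bond to C1. C1 carries the trifluoromethyl group and is bonded to N7, which bears the formal negative charge. N7 has a single bond to N2, which bears the formal positive charge and a triple bond to C8. C8 carries a phenyl ring. The two formal charges stand on neighbouring nitrogens, and the molecule is neutral overall.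

In the product, C8-C4 closes a five-membered ring of C1, N7, N2, C8 and C4. The ring holds the double bonds N7-C1 and C8-N2, linked through the nitrogen-nitrogen bond. C4 is now a methylene group between C1 and C8, C1 bears the trifluoromethyl group, C8 bears the phenyl ring, and both nitrogens are formally neutral.

In this class one molecule passes through the saddle point; level, geometries and harmonic frequencies: B3LYP-D3(BJ)/def2-SVP; an ideal gas, 298.15 K, 1 atm; barriers count from the reactant at its lowest located minimum.

From electronic to Gibbs free energy a barrier adds three changes: zero-point energy, thermal enthalpy, and entropy times minus the temperature.

The barrier goes from 19.3 kcal/mol in electronic energy to 19.7 kcal/mol in free energy: by +0.4 kcal/mol.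

One molecule keeps its translation and nearly all its rotation: the entropy term alone comes to +1.7 kcal/mol.

Over 99 counted reactions of the class: a median of +0.7 kcal/mol, -0.1 kcal/mol to +1.2 kcal/mol for four in five; here it lies inside that range.

A margin of 0.8 kcal/mol around the electronic barrier plus 0.7 kcal/mol took in at least four in five of these reactions: keep it for a further reaction.

This reaction's own sum, 20.0 kcal/mol, misses the computed 19.7 kcal/mol by 0.3 kcal/mol: inside the margin.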